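`CC=[C:4]=[O:8].CC(C)(C)[CH:6]=[C:1]=O`

Two new bonds have to be made here, C6-C4 and C1-O8. Nothing on the drawing breaks outright, but C6-C1 drops to a single bond and C4-O8 drops to a single bond. Check this for yourself on the reaction as drawn: `CC=[C:4]=[O:8].CC(C)(C)[CH:6]=[C:1]=O>>C/C=[C:4]1/[O:8][C:1](=O)[C@@H:6]1C(C)(C)C`.

As drawn, from left to right, this step is a [2+2] cycloaddition of two ketenes to a 4-alkylidene beta-lactone (the diketene type).

Let us walk through the atoms. On the left you have `CC=[C:4]=[O:8]`, a ketene with a methyl group on the carbon at its end. Its central carbon is C4, and its oxygen is O8. Beside it stands `CC(C)(C)[CH:6]=[C:1]=O`, the second ketene. Its end carbon, C6, carries a tert-butyl group and one hydrogen, and its central carbon is C1.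

Now look at the right-hand side, `C/C=[C:4]1/[O:8][C:1](=O)[C@@H:6]1C(C)(C)C`. What has each atom become? C4 is singly bonded to C6 and to O8, and it keeps a double bond to the carbon with the methyl group, which stands outside the ring. C1 is singly bonded to C6 and to O8, and it keeps its own oxygen as a carbonyl group. C6 still has its tert-butyl group and its hydrogen. The ring of the product is four-membered and holds one oxygen. Notice where the two oxygens of the ketenes end up: O8 sits inside the ring, and the oxygen on C1 stays outside it.

What do you want to know about the path between these two sides? Where does the transition state lie? How high is the climb to it? Do C6-C4 and C1-O8 change together, or one after the other? And how many stages does the path have?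

We need two conventions before we start. Bond orders are Wiberg bond orders in the IAO basis. The level is B3LYP-D3(BJ)/def2-SVP in the gas phase and the energies are given in electronic energy, unless something else is named; a barrier is counted from the complex of the two partners.

Now we walk from the reactant end toward the product end. Look at the two contacts between the ketenes, C6-C4 and C1-O8, and at the energy beside them. 25% into the stretch of the path in which the bonds change, the electronic energy at B3LYP-D3(BJ)/def2-SVP in the gas phase stands at 19.1 kcal/mol above the complex of the two partners; C6-C4 is 1.97 Å long (bond order 0.37), C1-O8 is 2.76 Å long (0.06).

Next comes the saddle point. Where does the transition state lie? The transition state comes at 48% of the stretch of the path in which the bonds change. Judged by how far the bond changes have come, the transition state is central. And how high is it? The climb to it comes out as a 22.9 kcal/mol barrier in electronic energy above the complex of the two partners at B3LYP-D3(BJ)/def2-SVP in the gas phase. Beside that stands a 24.1 kcal/mol barrier in electronic energy above the complex of the two partners at ωB97M-V/def2-TZVP//B3LYP-D3(BJ)/def2-SVP in the gas phase.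

Now for the two new bonds. Do they change together? Along the path C1-O8 lags behind C6-C4. In the calculation, C6-C4 reaches half of its change at 32% of the stretch of the path in which the bonds change, and C1-O8 reaches half of its change at 72% of that stretch. How many stages are there, then? The path has a single stage.

Turn back to the pair C6-C4 and C1-O8 once more, and read the energy beside them at the middle of the stretch. 50% into the stretch of the path in which the bonds change, the electronic energy at B3LYP-D3(BJ)/def2-SVP in the gas phase stands at 22.8 kcal/mol above the complex of the two partners; C6-C4 is 1.60 Å long (bond order 0.78), C1-O8 is 2.38 Å long (0.17). The point at 50% of that stretch is not the path's end: its energy stands 50.3 kcal/mol above the minimum at the product end of the path. The step has a -27.5 kcal/mol reaction energy in electronic energy between the minima at the two ends of the path at B3LYP-D3(BJ)/def2-SVP in the gas phase.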